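`[CH2:9]=[N+:5]=[N-:7].COC[C:1](C(=O)OC)=[CH2:2]>>COC[C@:1]1(C(=O)OC)[N:7]=[N:5][CH2:9][CH2:2]1`

`[CH2:9]=[N+:5]=[N-:7].CC[C:1](C(=O)OC)=[CH2:2]>>CC[C@:1]1(C(=O)OC)[N:7]=[N:5][CH2:9][CH2:2]1`

As drawn, from left to right, either reaction is a 1,3-dipolar cycloaddition of a diazo compound to an alkene.

Both reactions start from the same diazomethane, with C9 as its carbon, N5 as the central nitrogen and N7 as the end nitrogen. Both alkenes have the same layout as well: a methylene end, C2, is double-bonded to C1, and C1 carries a methyl ester. In the methoxymethyl member and the ethyl member alike, two new bonds form, C9-C2 and N7-C1. No pair of atoms comes apart. C2-C1 drops to a single bond, and C9-N5 drops to a single bond. N5-N7 is drawn double on both sides. The one change is the second substituent on C1: a methoxymethyl group in the methoxymethyl member, an ethyl group in the ethyl member. It sits directly on C1, an atom that gains a bond to N7. Each group starts with a methylene carbon attached to C1; on that carbon the methoxymethyl group has an oxygen carrying a methyl, and the ethyl group has a methyl. Each product is a five-membered ring with a nitrogen-nitrogen double bond. Read round the ring, the atoms are C1, N7, N5, C9 and C2. In each product C1 holds N7, C2, the ester and the changed group.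

For either member a barrier is the height above the separated molecules; electronic energy and the gas phase apply to every barrier here; gaps of 1.0 kcal/mol or less are left uncalled; each structure is the one optimised at B3LYP-D3(BJ)/def2-SVP, whatever the level of its energy.

At B3LYP-D3(BJ)/def2-SVP one finds a barrier of 5.1 kcal/mol for the methoxymethyl member and of 6.7 kcal/mol for the ethyl member; the methoxymethyl member's is the lower by 1.6 kcal/mol.

The methoxymethyl member comes to a barrier of 7.7 kcal/mol at B3LYP-D3(BJ)/def2-TZVP, the ethyl member to one of 9.0 kcal/mol; the gap is 1.3 kcal/mol, and the lower barrier is the methoxymethyl member's.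

The change from B3LYP-D3(BJ)/def2-SVP to B3LYP-D3(BJ)/def2-TZVP moves the methoxymethyl member's barrier by +2.6 kcal/mol and the ethyl member's by +2.3 kcal/mol; the ethyl member's barrier less the methoxymethyl member's makes a gap of +1.6 kcal/mol before the change and of +1.3 kcal/mol after, a move of 0.3 kcal/mol.

With 122 pairs of 139 reactions of this class counted, by size, the median move is 2.4 kcal/mol for a barrier and 0.3 kcal/mol for a gap, and eight gaps of ten move by 0.6 kcal/mol or less; counted over the 102 pairs whose gap is called at B3LYP-D3(BJ)/def2-SVP: the same order at B3LYP-D3(BJ)/def2-TZVP in 99, the other order in none, too close to call in 3; the count takes in this pair too.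

With a further pair of the class in view, the gap at B3LYP-D3(BJ)/def2-TZVP is usually found within 0.6 kcal/mol of the gap at B3LYP-D3(BJ)/def2-SVP; against a gap's 0.3 kcal/mol, a barrier's own median move is 2.4 kcal/mol: twice as much or more; these numbers leave aside how near either level comes to the truth.

Here the gap moves by 0.3 kcal/mol, which is within the allowance of 0.6 kcal/mol; the pair's order holds: the methoxymethyl member has the lower barrier at B3LYP-D3(BJ)/def2-SVP and at B3LYP-D3(BJ)/def2-TZVP.

How often such an estimate holds was counted on some computed cases of the class; for further cases it may hold less often.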